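Note to self, one step, structures on the page first: `s1c(ccc1C(=O)/C=C/c1[c:3](nc2c(c1)cc(cc2)C)[Cl:2])Cl.c1cc[n-:9]c1>>c1cc[n:9](c1)-[c:3]1nc2ccc(cc2cc1/C=C/C(c1ccc(s1)Cl)=O)C.[Cl-:2]`. In kind, the step is an attack by an anion at a halogen-bearing aromatic carbon. To the forecaster, C3 looked well activated at first sight. It reasoned that the adjacent ring nitrogen could take up negative charge. The forecaster expected the vinyl ketone on the neighbouring carbon to offer further delocalization through its carbonyl group and, mistakenly, through its chlorothiophene ring, which is cross-conjugated and cannot take up the charge by resonance. The forecaster judged pyrrolide a fairly weak nucleophile because its charge was spread through its ring. It reasoned that the anion would give up some of that stabilization on attack. The forecaster expected the two partners to bind strongly in the gas phase, and that binding should deepen the reference for the barrier. The activated ring and the good leaving group should still keep the barrier down. For the geometry, the forecaster reasoned that chloride would leave readily from a ring able to carry negative charge. It expected C3-Cl2 to be clearly stretched at the saddle point. C3-N9 should be well advanced there and longer than in the product.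

Now the calculation. The source of both energies and geometries is the neural network potential OrbMol v2. One convention for what comes: the scale is gas-phase electronic energy, from the complex of the two partners. How high does the barrier lie? The computation gives a barrier that comes to 8.2 kcal/mol. The blind forecast of 12.0 kcal/mol for the barrier ended up 3.8 kcal/mol too high. Over the whole step there is a reaction energy of -36.1 kcal/mol between the path's two minima, where the products remain together as one complex. Only one starting conformer and arrangement of the partners was followed.

Next, the bonds at the saddle point. GFN2-xTB gave both the charges and the Wiberg bond orders. How far has C3-N9 come? The computed structure has a C3-N9 separation of 2.05 Å in the transition state. The forecast of 1.85 Å for C3-N9 was 0.20 Å too short. The same bond shows a C3-N9 bond order of 0.37, and the product has C3-N9 of length 1.41 Å at the product end of the path. Cl2 comes next, with a C3-Cl2 bond order of 0.90 at the saddle point. In length, the calculation shows C3-Cl2 at 1.74 Å at the start of the path and C3-Cl2 measuring 1.79 Å at the transition state. The guess of 2.02 Å for C3-Cl2 proved 0.23 Å too long. The potential approximates ωB97M-V/def2-TZVPD. To agree with DFT on like steps, the energy of the saddle point was lowered by three tenths of a kcal/mol.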